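The forecaster could see the two structures and the bonds that change, along with the level, the medium and what was asked. It could see no number of the calculation. The step as drawn is `C[C:5](=O)[O:8]/[CH:3]=[N:7]/c1ccc(Br)cc1>>C[C:5](=O)[N:7](c1ccc(Br)cc1)[CH:3]=[O:8]`.

The step drawn here, read from left to right, is a Mumm rearrangement.

What do the drawings themselves say? On the left, C5 is the carbonyl carbon of an acetyl group and is bonded to O8. O8 is bonded to C3, and C3 carries a double bond to N7, which bears the bromophenyl ring. On the right, C5 is bonded to N7, and C3 carries a double bond to O8. So N7-C5 forms and O8-C5 breaks, both at the same carbon.

What kind of path would that suggest? The forecaster reasoned that one bond forming and one breaking at the same carbon would mean a single concerted substitution. The forecaster pictured O8, C5, N7 and C3 in one cyclic arrangement. The lone pair of N7 would attack C5 from the side of O8.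

How costly would that be? The forecaster reasoned that the angles at C5 and C3 would be squeezed well below their preferred values. It also expected the lone pair on N7 to be partly delocalized into the aryl ring, and it thought the bromine would make that ring a slightly poorer donor. The acetyl group should be a reasonable electrophile and the imidate oxygen a reasonable leaving group, and these should keep the barrier from being extreme. The squeezed angles and the weak nucleophile should still push it up.

And the saddle point? The forecaster pictured C5 as roughly tetrahedral, with both partial bonds stretched. It expected a nearly synchronous exchange. The forecaster thought the product more stable than the reactant, and it reasoned that this would tilt the saddle toward the reactant side. The forecaster concluded that the tight cyclic geometry would outweigh that tilt and leave the transition state central.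

Now the calculation, and the height of the climb. For the energies, unless something else is named, barriers are counted from the minimum at the reactant end of the path and given in electronic energy, in the gas phase, at PBE0-D3(BJ)/def2-TZVP//B3LYP-D3(BJ)/def2-SVP. Across the methods tried, the barrier in electronic energy above the minimum at the reactant end of the path in the gas phase, always with the saddle point and the minima on both sides as optimised at B3LYP-D3(BJ)/def2-SVP, comes to 18.6 kcal/mol at B3LYP-D3(BJ)/def2-SVP, 18.4 kcal/mol at B3LYP-D3(BJ)/6-31G(d), 17.9 kcal/mol at B3LYP-D3(BJ)/def2-TZVP, 23.7 kcal/mol at M06-2X/6-31G(d) and 18.2 kcal/mol at PBE0-D3(BJ)/def2-TZVP. The blind forecast of 33.0 kcal/mol for the barrier in electronic energy above the minimum at the reactant end of the path at PBE0-D3(BJ)/def2-TZVP//B3LYP-D3(BJ)/def2-SVP in the gas phase was 14.8 kcal/mol too high.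

Where does the path end? Over the whole step the calculation arrives at a reaction energy of -14.6 kcal/mol in electronic energy between the minima at the two ends of the path at PBE0-D3(BJ)/def2-TZVP//B3LYP-D3(BJ)/def2-SVP in the gas phase.

The new bond is the next question. The optimised structures have N7-C5 measuring 1.43 Å at the product end of the path, and the saddle point has N7-C5 measuring 1.94 Å at the transition state. The forecast of 1.75 Å for N7-C5 was 0.19 Å too short.

The bond that breaks gets the same treatment. The calculation starts from O8-C5 measuring 1.40 Å at the reactant end of the path and comes to O8-C5 measuring 1.83 Å at the transition state. The forecast of 1.85 Å for O8-C5 was 0.02 Å too long, which counts as a hit.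

What do the electrons do meanwhile? The next numbers need a scale: the bond orders are of Wiberg's kind, in the IAO basis and the charges are IAO charges, at B3LYP-D3(BJ)/def2-SVP. At the saddle point, C5 is held by an N7-C5 bond order of 0.39 at the transition state and an O8-C5 bond order of 0.42. The two bonds at C3 appear in the same structure, with a C3-O8 bond order of 1.38 and a C3-N7 bond order of 1.51.

How is the charge shared out? The oxygen that leaves C5 has -0.31 e on O8 at the reactant end of the path and then -0.42 e on O8 at the transition state. The nitrogen that arrives has -0.31 e on N7 at the reactant end of the path and then -0.28 e on N7 at the transition state. The carbon that changes partners has 0.53 e on C5 at the reactant end of the path and then 0.51 e on C5 at the transition state.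

The last question is where the saddle point stands on the path. In the computed structure, N7-C5 stands at 37% of its change in bond order, and O8-C5 stands at 56% of its change in bond order. On average the two forming and breaking bonds stand at 46% of their change in bond order. The blind forecast that the transition state would be central holds: this is a central transition state.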